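`C[C@@:6]1(c2cccc(Cl)c2)[CH:1]=[CH:5][O:9]1`

On C6 of the left-hand structure in `C[C@@:6]1(c2cccc(Cl)c2)[CH:1]=[CH:5][O:9]1>>C/[C:6](c1cccc(Cl)c1)=[CH:1]/[CH:5]=[O:9]` sit a methyl group and a phenyl ring that bears chlorine meta to its link with C6. The step drawn here, read from left to right, is a four-electron ring opening of a 2H-oxete. The reactant holds a four-membered ring of C6, C1, C5 and O9. C6 is the saturated carbon of this ring and a stereocentre, its four different partners being the methyl group, the phenyl ring, C1 and O9. C1 and C5 each carry one hydrogen and share the ring's double bond, and O9 links C5 to C6. The product is an open-chain aldehyde with C5 as its carbonyl carbon. O9-C6 breaks. C5-C1 drops to a single bond. C1-C6 rises to a double bond, and O9-C5 rises to a double bond. C6 is no stereocentre in the product. As drawn, the phenyl ring and C5 stand on the same side of the C1-C6 double bond, with the methyl group on the opposite side.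

One level serves throughout, B3LYP-D3(BJ)/def2-SVP, and the energies are electronic; a barrier is counted from the reactant at its lowest located minimum; every structure stays as optimised in the gas phase; a solvent model changes the energy alone. From the gas phase to a conductor-like polarizable continuum model of acetonitrile this step's barrier goes from 21.9 kcal/mol to 19.8 kcal/mol; that makes a shift of -2.1 kcal/mol. With 318 steps of this class counted, a median shift of -1.7 kcal/mol is found, and a span of -2.4 kcal/mol to -0.8 kcal/mol for eight of ten; this step, itself counted, lies within that span. As for a further step of this class, take 1.7 kcal/mol off the value in the gas phase, and the result estimates that step's barrier in the conductor-like model of acetonitrile, plus or minus 0.9 kcal/mol (so far does the span reach from its median); the margin tells how well the one medium's barrier can stand in for the other's, nothing on the continuum model's accuracy; at 0.9 kcal/mol the margin is over half of the median's 1.7 kcal/mol: the rule says which way the barrier shifts rather than how far. Taking this step as the case, 21.9 kcal/mol less 1.7 kcal/mol is 20.2 kcal/mol; the calculation in the conductor-like model of acetonitrile gives 19.8 kcal/mol, so that 0.4 kcal/mol lies between the two, inside the margin; the barrier in the gas phase, left as it is, lies 2.1 kcal/mol from the value computed in the conductor-like model of acetonitrile.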